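What could a forecaster see, and what could it not? The forecaster saw the structures and the bonds that change, and no number from the calculation. The reaction as drawn is `COC(=O)[C:9](S(C)(=O)=O)=[N+:7]=[N-:6].C[C:4]#[CH:5]>>COC(=O)[C@@:9]1(S(C)(=O)=O)[N:7]=[N:6][C:4](C)=[CH:5]1`. As drawn, from left to right, this step is a 1,3-dipolar cycloaddition of a diazo compound to an alkyne. Partner A is `COC(=O)[C:9](=[N+:7]=[N-:6])S(C)(=O)=O`, which bears N6, N7 and C9, and partner B is `[CH:5]#[C:4]C`, which bears C4 and C5. C9 bears the ester group and the methylsulfonyl group, and it is joined to N7, which is joined to the terminal N6. C4 carries the methyl group, and C5 is the end of the triple bond that bears hydrogen. C9-C5 and N6-C4 form, so a five-membered ring closes.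

What can be reasoned from that much? The forecaster reasoned that the ester and sulfonyl groups lowered both frontier orbitals of the dipole. It argued that the main interaction would run from the filled orbital of the alkyne into the empty orbital of the dipole. The forecaster thought that this empty orbital had its largest coefficient on C9, which is probably mistaken, as in such a diazo compound the orbital lies mainly on the nitrogens. It assumed that the filled orbital of the alkyne was larger at C5. The forecaster expected C9-C5 to be the shorter forming bond at the transition state. On the same view of the empty orbital, it judged N6, the more electronegative end, to be the less reactive one, and it expected N6-C4 to be noticeably longer. For the height of the barrier, the forecaster thought that the triple bond was stiff. It expected the electron-poor dipole to react with a simple alkyne only moderately fast, and it guessed a figure from that. The forecaster pictured both forming bonds as still long compared with the product and the alkyne as only partly bent. It concluded that the transition state would be central.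

Each of these claims needs testing, and the first thing to establish is what the path looks like. Does it pass through an intermediate, or over one saddle point? The path runs in one stage, with a single imaginary frequency of 479i cm-1.

How long are the forming bonds at that saddle point? The optimised structure has C9-C5 at 2.20 Å at the transition state. The forecast of 2.25 Å for C9-C5 came out 0.05 Å too long, which counts as a hit. The second forming bond stands at N6-C4 at 2.25 Å. The forecast of 2.50 Å for N6-C4 came out 0.25 Å too long. For scale, the finished ring has C9-C5 at 1.48 Å at the product end of the path and N6-C4 at 1.44 Å. How is the motion over the saddle point shared? C9-C5 makes up 52% of the stretching of the two forming bonds in the imaginary mode, and N6-C4 makes up 48% of the stretching of the two forming bonds in the imaginary mode.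

Lengths alone leave open how much bonding exists at that point, and on what measure. Charges are IAO charges and bond orders are Wiberg bond orders in the IAO basis, at B3LYP-D3(BJ)/def2-SVP. In the calculation, the bond order of C9-C5 at the transition state, 0.32, and that of N6-C4, 0.28, are about the same. Around the ring the saddle point also has a C9-N7 bond order of 1.24 at the transition state, a C5-C4 bond order of 2.51 and an N7-N6 bond order of 2.29. The structure has a synchronicity of 0.92 at the transition state. C9-C5 has covered 31% of the way to its product bond order at the transition state, and N6-C4 has covered 26% of the way to its product bond order. On average the two forming bonds stand at 29% of their change in bond order. The blind forecast that the transition state would be central does not hold: the transition state is early.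

Has charge passed between the partners at that point? The saddle point carries a net charge of 0.01 e on partner A at the transition state and a net charge of -0.01 e on partner B at the transition state. For the atom bearing both substituents, the path has -0.37 e on C9 at the reactant end of the path and -0.25 e on C9 at the transition state.

The energies come next. The setting, unless another is named: electronic energy, ωB97M-V/def2-TZVP//B3LYP-D3(BJ)/def2-SVP, the gas phase, with a barrier measured from the separated molecules. Which pair of frontier orbitals lies closer? The gap from the HOMO of partner A to the LUMO of partner B at B3LYP-D3(BJ)/def2-SVP, 8.8 eV, is larger than the gap from the HOMO of partner B to the LUMO of partner A at B3LYP-D3(BJ)/def2-SVP, 4.6 eV. What does it take to bring each partner into its transition-state shape? The electronic distortion energy of partner B at B3LYP-D3(BJ)/def2-SVP in the gas phase, 9.7 kcal/mol, is smaller than that of partner A, 23.1 kcal/mol. Against that cost stands an electronic interaction energy of -16.6 kcal/mol between the two distorted partners at the transition state at B3LYP-D3(BJ)/def2-SVP in the gas phase. What does the step deliver once the ring is closed? The calculation arrives at a reaction energy that comes to -48.3 kcal/mol between the separate, relaxed molecules of the two sides, in electronic energy at ωB97M-V/def2-TZVP//B3LYP-D3(BJ)/def2-SVP in the gas phase.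

That leaves the question of height, and one method would be thin evidence for it. One set of structures, the saddle point and the minima on both sides as optimised at B3LYP-D3(BJ)/def2-SVP, gives a barrier in electronic energy above the separated molecules in the gas phase of 16.1 kcal/mol at B3LYP-D3(BJ)/def2-SVP, 19.6 kcal/mol at M06-2X/6-31G(d), 24.0 kcal/mol at M06-2X/def2-TZVP, 24.4 kcal/mol at ωB97X-D/def2-TZVP and 21.9 kcal/mol at ωB97M-V/def2-TZVP. The blind forecast of 18.0 kcal/mol for the barrier in electronic energy above the separated molecules at ωB97M-V/def2-TZVP//B3LYP-D3(BJ)/def2-SVP in the gas phase came out 3.9 kcal/mol too low.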